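How far have the two sigma bonds of a four-membered ring come when a carboxyl carbon is handed from oxygen to carbon within one molecule? The case is `O=[C:6](O)[O:8][CH:3]=[CH2:7]>>O=[C:6](O)[CH2:7][CH:3]=[O:8]`.

In the reactant `[CH2:7]=[CH:3][O:8][C:6](=O)O`, the carboxyl carbon C6 is bonded to O8, and O8 is bonded to the vinyl carbon C3, which is drawn with a double bond to the terminal methylene carbon C7. In the product `[O:8]=[CH:3][CH2:7][C:6](=O)O`, C6 is bonded to C7, and C3 is the carbon of an aldehyde group whose oxygen is O8. Two sigma bonds therefore change: C6-C7 forms and C6-O8 breaks. The unit between them is redrawn as well: C3-O8 rises to a double bond, and C3-C7 drops to a single bond. The four reacting atoms, C6, O8, C3 and C7, make up a ring of four at the transition state. C6 keeps its carbonyl oxygen and its hydroxyl group on both sides of the equation.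

What separates C6 from each of its two partners at the saddle point? The calculation gives lengths of 2.06 Å for C6-C7 and 1.69 Å for C6-O8 at the transition state.

Distances alone leave open how much bonding is present, and for that a convention is needed: bond orders are Wiberg bond orders in the IAO basis and charges are IAO charges, at B3LYP-D3(BJ)/def2-SVP on the data set's geometries. On this measure the calculation gives a bond order of 0.39 for C6-C7 at the transition state and a bond order of 0.54 for C6-O8. As shares of each bond's change, C6-C7 has made 41% of its change in bond order, and C6-O8 has made 46% of its change in bond order. The three-atom unit that spans the ring is described by a bond order of 1.44 for C3-O8 and a bond order of 1.37 for C3-C7.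

How is charge distributed over the migrating carbon and its two partners? The calculation assigns C6 with a charge of 0.60 e, O8 with a charge of -0.33 e and C7 with a charge of -0.47 e.

Which side does the saddle point look like? On the averaged measure, the two forming and breaking bonds have made 43% of their change in bond order on average, and the transition state is central.

The energies need their convention stated once: unless something else is named, an energy here is an electronic energy at B3LYP-D3/TZVP in the gas phase, and a barrier is counted from the reactant as the data set optimised it on its own. The energies are the RGD1 data set's own, at B3LYP-D3/TZVP; the set assigned the saddle point to this reaction with a trained classifier and reports no path followed from it at a DFT level; bond orders and charges are ours, at B3LYP-D3(BJ)/def2-SVP on the data set's geometries.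

How high is the climb? The calculation gives a barrier of 58.3 kcal/mol in electronic energy at B3LYP-D3/TZVP in the gas phase (above the reactant as the data set optimised it on its own). For the balance of the two sides it gives a reaction energy of -7.3 kcal/mol in electronic energy at B3LYP-D3/TZVP in the gas phase (between the molecules of the two sides, each as the data set optimised it on its own). The way back from the aldehyde acid to the vinyl carbonate has a reverse barrier of 65.6 kcal/mol in electronic energy at B3LYP-D3/TZVP in the gas phase (above the product as the data set optimised it on its own).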